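`F[C:6][F:5].COC(=O)O[C:4]#[C:2]c1ccccc1`

C4 carries the oxygen of a methyl carbonate group and is joined by a triple bond to C2. C2 carries a phenyl ring. C6 is the carbene carbon, and its only substituents are two fluorine atoms, F5 among them. The reaction as drawn is `F[C:6][F:5].COC(=O)O[C:4]#[C:2]c1ccccc1>>COC(=O)O[C:4]1=[C:2](c2ccccc2)[C@@:6]1(F)[F:5]`.

The step drawn here, read from left to right, is an addition of a singlet carbene to an alkyne (a cyclopropene forms).

Bonds C6-C4 and C6-C2 form in the same step. What would one expect from these structures alone?

The forecaster reasoned that the oxygen on C4 would push electron density toward C2. It reasoned that C2 would then be the nucleophilic end of the triple bond and C4 the more positive end. The forecaster thought that the electrophilic carbon C6 should reach for C2 first. It expected C6-C4 to lag until the carbene rotated into place.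

The forecaster judged difluorocarbene to be sluggish, since the fluorine lone pairs would donate into its empty orbital. It argued that an alkyne should be a poorer carbene acceptor than an alkene, and it expected both points to push the barrier up. It pictured long forming distances at the transition state and concluded that the saddle should come early. The forecaster assumed a concerted process and expected the path to descend in one stage to the cyclopropene.

Now to the calculation. Throughout, barriers are counted from the complex of the two partners; unless something else is named they are given in electronic energy, in the gas phase, at B3LYP-D3(BJ)/def2-SVP. Here by bond order is meant the Wiberg bond order in the IAO basis, by charge the IAO charge.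

Where on the path does the transition state lie? The transition state comes at 22% of the stretch of the path in which the bonds change. The blind forecast that the transition state would be early holds: the two forming bonds have made 20% of their change in bond order at the transition state, on average: by that measure (under 40% early, over 60% late) it is early; where it lies on the way, in per cent of the stretch, is another measure.

The atoms to watch are C6, C4 and C2. At 25% of the stretch of the path in which the bonds change the electronic energy at B3LYP-D3(BJ)/def2-SVP in the gas phase is 2.8 kcal/mol above the complex of the two partners, with C6-C4 at 2.09 Å (bond order 0.31), C6-C2 at 2.58 Å (0.20).

Do C6-C4 and C6-C2 change together or one after the other? The blind forecast that C6-C2 would change before C6-C4 along the path does not hold: along the path C6-C4 changes before C6-C2. C6-C4 is half changed at 36% of the stretch of the path in which the bonds change, and C6-C2 is half changed at 61% of that stretch.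

How many stages does the path have? The blind forecast that the path would run in one stage does not hold: the path runs in two stages through a single transition state, with no minimum between them.

C6-C2 is the bond to look at next. At 74% of the stretch of the path in which the bonds change the electronic energy at B3LYP-D3(BJ)/def2-SVP in the gas phase is 19.5 kcal/mol below the complex of the two partners, with C6-C4 at 1.42 Å (bond order 1.04), C6-C2 at 2.00 Å (0.57). At 74% of that stretch the path is not yet at its end: the energy there lies 38.6 kcal/mol above the minimum at the product end of the path. The step has a -58.1 kcal/mol reaction energy in electronic energy between the minima at the two ends of the path at B3LYP-D3(BJ)/def2-SVP in the gas phase.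

How high is the climb? The calculation gives a barrier in electronic energy above the complex of the two partners at ωB97M-V/def2-TZVP//B3LYP-D3(BJ)/def2-SVP in the gas phase that comes to 5.7 kcal/mol. The path itself carries a barrier in electronic energy above the complex of the two partners at B3LYP-D3(BJ)/def2-SVP in the gas phase that comes to 3.0 kcal/mol. The blind forecast of 12.0 kcal/mol for the barrier in electronic energy above the complex of the two partners at B3LYP-D3(BJ)/def2-SVP in the gas phase lies 9.0 kcal/mol over the calculated value.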